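Which bonds change in the step `Cc1c[o+][c-:9][n:7]1[CH:3]=O>>Cc1co[c:9]([CH:3]=O)[n:7]1`, and what is the correction to its barrier? The bond that has to form is C9-C3, and the bond that has to break is C3-N7. A carbon-carbon bond forms and a carbon-nitrogen bond breaks: this pattern the step shares with the other members of its class, steps that start from one molecule, all from a public data set, all recomputed at one level. The sorting looks at the changing bonds and at which of them share an atom, at nothing beyond in the molecule; the members hold up to 10 non-hydrogen atoms. The reactant is a five-membered ring of three carbons, one nitrogen and one oxygen, with a methyl group on one ring carbon and a formyl group on the nitrogen. As drawn, the ring oxygen bears a formal positive charge. C9 lies between that oxygen and N7, bears a formal negative charge and has no hydrogen or other substituent. N7 has three bonds: two in the ring, to C9 and to the methyl-bearing carbon, and the third to C3, the formyl carbon. C3 holds one hydrogen and a double bond to its oxygen besides its bond to N7. In the product, C9 bears the formyl group through the new C9-C3 bond, N7 has its two ring bonds alone, and the formal charges are gone, which leaves a neutral oxazole. B3LYP-D3(BJ)/def2-SVP, gas phase, for energies, geometries and harmonic frequencies alike; in this class one molecule passes through the saddle point, and both barriers count from the minimum at the reactant end of the path. The zero-point energy is the vibrational energy left at absolute zero; the saddle point's share less the starting point's is added to the electronic barrier. This step's barrier goes from 34.8 kcal/mol in electronic energy to 33.5 kcal/mol with zero-point energy: by -1.3 kcal/mol. In the 135 steps counted for this class the median correction is -1.7 kcal/mol, four in five from -2.8 kcal/mol to -1.0 kcal/mol; this step's correction lies inside that range. An estimate for a further step of the class: its electronic barrier with 1.7 kcal/mol taken off, give or take 1.1 kcal/mol; at least four counted steps in five bear that out. Applied here the rule yields 33.1 kcal/mol, the calculation 33.5 kcal/mol; that leaves 0.4 kcal/mol, which is inside the margin.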